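Which bonds change in the step `C[C:8](=O)[O:7]/[C:4](C)=[N:2]/C1CC1>>C[C:8](=O)[N:2](C1CC1)[C:4](C)=[O:7]`, and what barrier does it have?

In the reactant `C[C:8](=O)[O:7]/[C:4](C)=[N:2]/C1CC1`, C8 is a carbonyl carbon: it bears a methyl group and a doubly bonded oxygen, and its remaining bond goes to O7. O7 links C8 to C4, which bears a second methyl group and is doubly bonded to N2. N2 carries the cyclopropyl group, a ring of three carbon atoms. The reactant is an isoimide, and the product `CC(=O)N(C(C)=O)C1CC1` is an imide, an isomer of it. The step drawn here, read from left to right, is a Mumm rearrangement.

Four bonds change between the labelled atoms. N2-C8 forms, and C8 takes the nitrogen as its new partner. O7-C8 breaks, which leaves O7 bonded to C4 alone. C4-O7 rises to a double bond, and C4-N2 drops to a single bond. O7 and N2 are both neighbours of C4 in the reactant, so the acetyl group passes between two atoms attached to the same carbon, and C4 stays bonded to both of them. The methyl groups on C4 and C8 and the oxygen doubly bonded to C8 are spectators, and no bond of the cyclopropyl ring is among those that change. No hydrogen stands on N2 on either side of the arrow, and no hydrogen changes its place in this step. In the product, N2 has three carbon neighbours: C4, C8 and a ring carbon. C4 and C8 are now both carbonyl carbons on that nitrogen, each with its methyl group.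

On geometries from B3LYP-D3(BJ)/def2-SVP throughout: electronic energies in the gas phase, with barriers from the reactant at its lowest located minimum. The barrier of this step: 21.5 kcal/mol at B3LYP/def2-SVP; 20.2 kcal/mol at B3LYP-D3(BJ)/def2-SVP; the move, -1.3 kcal/mol. The 96 steps of its class computed alike show -0.9 kcal/mol in the median for that change, eight of ten between -1.9 kcal/mol and +0.3 kcal/mol: this step lies inside that span. What to allow for on a next step of this class computed alike: 1.2 kcal/mol around the barrier at B3LYP/def2-SVP with the class's median added, as in eight of ten or more of these steps. For this step the sum is 20.6 kcal/mol and the barrier at B3LYP-D3(BJ)/def2-SVP 20.2 kcal/mol: 0.4 kcal/mol apart, within the allowance; without the median added the miss is 1.3 kcal/mol; this step is itself among the 96 steps counted.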